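What could the forecaster see, and what not? It had the drawn structures, the list of bonds that change and the question put to it, and every number of the calculation stayed hidden from it. The reaction it looked at is this: `c1ccc2cc([C@@H]3SC(N(c4ccccc4C)C(=O)C)=NN3C(C)=O)[c:5](nc2c1Cl)[Cl:7].c1cc[c:8](cc1)[O-:3]>>c1[c:8](cccc1)[O:3][c:5]1nc2c(cc1[C@@H]1SC(N(c3ccccc3C)C(C)=O)=NN1C(=O)C)cccc2Cl.[Cl-:7]`. As drawn, the step is an attack by an anion at an aromatic carbon that bears a halogen.

What can anyone read from the drawing? C5 is a ring carbon bonded to the ring nitrogen, and it carries Cl7. The phenoxide bears its negative charge on O3, and O3 is bonded to C8. The bond C5-O3 forms and the bond C5-Cl7 breaks, and Cl7 leaves as chloride. What has to be known beyond that? Three things: the height of the barrier and the length of each of these two bonds at the transition state.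

The forecaster reasoned that the ring nitrogen would activate C5 by accepting negative charge. It thought phenoxide a soft and fairly weak nucleophile. It expected the anion to stay reactive in the gas phase. The two partners would have to give up much of the attraction between them as O3 moved onto C5. The forecaster concluded that some barrier should remain. The forecaster judged chloride a good leaving group, so any addition intermediate should be shallow or absent. It pictured a single transition state near the addition stage. It expected C5-O3 to be well formed there but long. It expected C5-Cl7 to be stretched as C5 pyramidalised and charge flowed into the ring and towards the chlorine.

What is the barrier, then? Behind energies and coordinates stands a neural network potential named OrbMol v2. The scale is gas-phase electronic energy, from the complex of the two partners. The computation gives a barrier that comes to 10.3 kcal/mol. The blind forecast of 12.0 kcal/mol for the barrier proved 1.7 kcal/mol too high. The barrier starts from one conformer and arrangement of the partners, and a lower one may exist.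

What is the energy balance of the whole step? It comes to a -27.2 kcal/mol reaction energy from one end of the path to the other, with the products together as one complex.

How much bond is present at the saddle point? GFN2-xTB provided the Wiberg bond orders and the charges. That picture holds a bond order of 0.45 for C5-O3 at the transition state, a bond order of 0.88 for C5-Cl7 and a bond order of 1.18 for C8-O3.

Now the lengths, and each needs a reference. The optimised structures have a C5-O3 length of 1.34 Å in the path's last minimum and a C5-O3 distance of 1.84 Å at the saddle. The guess of 1.95 Å for C5-O3 proved 0.11 Å too long.

The same question goes to the bond that is lost. Its two distances are a C5-Cl7 distance of 1.75 Å at the path's reactant end and a C5-Cl7 distance of 1.81 Å in the transition state. The forecast of 1.90 Å for C5-Cl7 was 0.09 Å too long. The potential approximates ωB97M-V with def2-TZVPD. To agree with DFT on steps of this kind, the energy of the saddle point was lowered by three tenths of a kcal/mol.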